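What did the forecaster have to go on, and what was hidden from it? It had the two drawn molecules, the list of bonds that change, and the statement that the reacting atoms close a ring of six atoms in an endo arrangement, with the aldehyde carbonyl group s-cis to the reacting double bond beside it. It had no energy, no length and no bond order. To fix the names: partner A is `[CH2:2]=[CH:3]/[CH:6]=[CH:4]/C`, which bears C2, C3, C4 and C6, and partner B is `O=C/[CH:9]=[CH:8]/C(F)(F)F`, which bears C8 and C9. C4 bears a methyl group and C2 is a plain methylene end. C8 bears the trifluoromethyl group and C9 the aldehyde group. Two bonds form, C2-C8 and C4-C9, and a six-membered ring results, as in `C[C@@H]1C=CC[C@@H](C(F)(F)F)[C@@H]1C=O`.

From these structures the forecaster reasoned that partner B would pull electrons from partner A. It thought that C2 would be the richest end of partner A and that C8 would be the poorest carbon of partner B. The forecaster concluded that C2-C8 should be the tighter of the two new contacts at the saddle point. It expected C4-C9 to stay the more stretched one, since the methyl group on C4 and the aldehyde group on C9 were thought to hamper that approach. On the barrier, the forecaster argued that two pulling groups on partner B should make the reaction go readily, and it expected the trifluoromethyl and methyl groups to work against this. It also reasoned that both new contacts would still be long, so the saddle point should come early.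

What has to be known before anything else? The geometry of the saddle point. For the contact at the methylene end, the optimised structure has C2-C8 at 2.10 Å at the transition state. The forecast of 2.15 Å for C2-C8 was 0.05 Å too long, which counts as a hit. And the contact at the methyl-bearing end? There the same structure shows C4-C9 at 2.54 Å. On this second distance: the forecast of 2.45 Å for C4-C9 was 0.09 Å too short, which counts as a hit.

A length alone does not say how much bonding there is. One convention is needed here: the bond orders are of Wiberg's kind, in the IAO basis and the charges are IAO charges, at B3LYP-D3(BJ)/def2-SVP. By that count, C2-C8 stands at 43% of its change in bond order at the transition state, while C4-C9 stands at 20% of its change in bond order. Which way has charge moved? In the calculation partner A has given up 0.20 e of charge at the transition state. How far along does the saddle point sit as a whole? The answer is that on average the two forming bonds stand at 32% of their change in bond order at the transition state. As to its place on the path, the blind forecast that the transition state would be early holds: the saddle point is early.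

How high is the climb? A convention comes first: unless something else is named, an energy here is an electronic energy at ωB97M-V/def2-TZVP on geometries from B3LYP-D3(BJ)/def2-SVP in the gas phase, and a barrier is counted from the separated molecules. The geometry level by itself yields a barrier of 4.9 kcal/mol in electronic energy above the separated molecules at B3LYP-D3(BJ)/def2-SVP in the gas phase. What does that number consist of? Bending the first molecule takes 17.1 kcal/mol of electronic energy to distort partner A into its transition-state shape at B3LYP-D3(BJ)/def2-SVP in the gas phase. The second takes 12.3 kcal/mol of electronic energy to distort partner B into its transition-state shape at B3LYP-D3(BJ)/def2-SVP in the gas phase. Against both stands an electronic interaction energy of -24.4 kcal/mol between the two distorted partners at the transition state at B3LYP-D3(BJ)/def2-SVP in the gas phase. The refined energy on the same geometry comes out as a barrier of 12.5 kcal/mol in electronic energy above the separated molecules at ωB97M-V/def2-TZVP//B3LYP-D3(BJ)/def2-SVP in the gas phase. The blind forecast of 14.0 kcal/mol for the barrier in electronic energy above the separated molecules at ωB97M-V/def2-TZVP//B3LYP-D3(BJ)/def2-SVP in the gas phase was 1.5 kcal/mol too high, which counts as a hit.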